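What barrier does the calculation put on the step `COC(OC)/[C:4](=[CH:1]/[C:6](C)=[N:2]/C)[CH3:8]>>COC(OC)[C:4](/[CH:1]=[C:6](/C)[NH:2]C)=[CH2:8]`, level by level, when one set of structures serves every level?

The N2-H8 bond has to form and the C8-H8 bond has to break. H8 starts on the methyl carbon C8, which stands on C4, and it ends on N2, the imine nitrogen that also carries a methyl group. The atoms C8, C4, C1, C6 and N2 make a chain of five, with H8 passing from one end to the other. In the drawn structures, C8-C4 rises to a double bond and C1-C6 rises to a double bond, while C4-C1 drops to a single bond and C6-N2 drops to a single bond. The two methoxy groups stay on their carbon, attached to C4 throughout.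

As drawn, from left to right, this step is a [1,5] sigmatropic shift of hydrogen from a methyl group, cis to the imine carbon and facing the lone pair of nitrogen, to the nitrogen of a 1-azadiene, giving a dienamine.

The saddle point and the minima on both sides were optimised at B3LYP-D3(BJ)/def2-SVP, and every other level is a single point on those geometries. How high is the barrier at the geometry's own level? What does each single point return on the same structures? And on which side of zero does the reaction energy fall at each level?

Energies are given in electronic energy at B3LYP-D3(BJ)/def2-SVP in the gas phase and a barrier is counted from the reactant at its lowest located minimum, unless something else is named. The geometry's own level yields a 22.9 kcal/mol barrier above the reactant at its lowest located minimum, in electronic energy at B3LYP-D3(BJ)/def2-SVP in the gas phase. The first single point yields a 27.3 kcal/mol barrier above the reactant at its lowest located minimum, in electronic energy at B3LYP/6-31G(d)//B3LYP-D3(BJ)/def2-SVP in the gas phase. The second returns a 26.6 kcal/mol barrier above the reactant at its lowest located minimum, in electronic energy at B3LYP-D3(BJ)/6-31G(d)//B3LYP-D3(BJ)/def2-SVP in the gas phase. The third comes to a 28.3 kcal/mol barrier above the reactant at its lowest located minimum, in electronic energy at M06-2X/6-31G(d)//B3LYP-D3(BJ)/def2-SVP in the gas phase. The fourth yields a 24.5 kcal/mol barrier above the reactant at its lowest located minimum, in electronic energy at B3LYP-D3(BJ)/def2-TZVP//B3LYP-D3(BJ)/def2-SVP in the gas phase. The fifth returns a 22.2 kcal/mol barrier above the reactant at its lowest located minimum, in electronic energy at PBE0-D3(BJ)/def2-TZVP//B3LYP-D3(BJ)/def2-SVP in the gas phase.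

Now the two ends of the path, with the product set against the reactant. The geometry's own level has a reaction energy that comes to -1.8 kcal/mol between the reactant and the product, each at its lowest located minimum, in electronic energy at B3LYP-D3(BJ)/def2-SVP in the gas phase. The first single point has a reaction energy that comes to 3.3 kcal/mol between the reactant and the product, each at its lowest located minimum, in electronic energy at B3LYP/6-31G(d)//B3LYP-D3(BJ)/def2-SVP in the gas phase. The second has a reaction energy that comes to 2.2 kcal/mol between the reactant and the product, each at its lowest located minimum, in electronic energy at B3LYP-D3(BJ)/6-31G(d)//B3LYP-D3(BJ)/def2-SVP in the gas phase. The third has a reaction energy that comes to 3.5 kcal/mol between the reactant and the product, each at its lowest located minimum, in electronic energy at M06-2X/6-31G(d)//B3LYP-D3(BJ)/def2-SVP in the gas phase. The fourth has a reaction energy that comes to -1.4 kcal/mol between the reactant and the product, each at its lowest located minimum, in electronic energy at B3LYP-D3(BJ)/def2-TZVP//B3LYP-D3(BJ)/def2-SVP in the gas phase. The fifth has a reaction energy that comes to -1.3 kcal/mol between the reactant and the product, each at its lowest located minimum, in electronic energy at PBE0-D3(BJ)/def2-TZVP//B3LYP-D3(BJ)/def2-SVP in the gas phase.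

That leaves the shift of each barrier, taken in the same order. For the first single point, set against B3LYP-D3(BJ)/def2-SVP, B3LYP/6-31G(d)//B3LYP-D3(BJ)/def2-SVP raises the barrier, counted from the reactant at its lowest located minimum, by 4.4 kcal/mol; both barriers are in electronic energy in the gas phase. For the second, set against B3LYP-D3(BJ)/def2-SVP, B3LYP-D3(BJ)/6-31G(d)//B3LYP-D3(BJ)/def2-SVP raises the barrier, counted from the reactant at its lowest located minimum, by 3.7 kcal/mol; both barriers are in electronic energy in the gas phase. For the third, set against B3LYP-D3(BJ)/def2-SVP, M06-2X/6-31G(d)//B3LYP-D3(BJ)/def2-SVP raises the barrier, counted from the reactant at its lowest located minimum, by 5.4 kcal/mol; both barriers are in electronic energy in the gas phase. For the fourth, set against B3LYP-D3(BJ)/def2-SVP, B3LYP-D3(BJ)/def2-TZVP//B3LYP-D3(BJ)/def2-SVP raises the barrier, counted from the reactant at its lowest located minimum, by 1.6 kcal/mol; both barriers are in electronic energy in the gas phase. For the fifth, set against B3LYP-D3(BJ)/def2-SVP, PBE0-D3(BJ)/def2-TZVP//B3LYP-D3(BJ)/def2-SVP moves the barrier, counted from the reactant at its lowest located minimum, by 0.7 kcal/mol: the two values count as about the same; both barriers are in electronic energy in the gas phase.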